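Let us put the whole step on the board: `C/[N+:3]([CH2-:9])=[CH:1]/[C:5](C)=O.O=C[CH:4]=[CH2:7]>>C[N:3]1[CH2:9][C@@H:4](C=O)[CH2:7][C@H:1]1[C:5](C)=O`. We begin on the left with the first partner. N3 carries a positive formal charge and a methyl group. C9 is a methylene end with a negative formal charge, bonded to N3. C1 is double-bonded to N3, carries one hydrogen and is attached to C5, a carbonyl carbon that also bears a methyl group. In the second partner, C4 and C7 are the two carbons of the double bond: C7 is a terminal methylene, and C4 carries the formyl group.

Now the right-hand side. The product holds a saturated ring of five atoms, one of them a nitrogen that keeps its methyl group. Two new bonds close that ring: C1-C7 forms and C9-C4 forms. C7-C4 drops to a single bond, and so does C1-N3. The formyl group stays on C4, the carbonyl side chain stays on C1, and both of these carbons are drawn as stereocentres. The transition state we follow here has the exo shape.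

The step drawn here, read from left to right, is a 1,3-dipolar cycloaddition of an azomethine ylide to an alkene.

Two things are open on the board. Where along the path does the transition state lie? And do C1-C7 and C9-C4 change as a pair, or does one of them come first, with the other one coming on afterwards?

We fix our terms before we walk. Barriers are counted from the complex of the two partners; unless something else is named they are given in electronic energy, in the gas phase, at B3LYP-D3(BJ)/def2-SVP. By bond order is meant the Wiberg bond order in the IAO basis.

We set off from the reactant end and go to the top of the climb. Where is that top? The transition state comes at 37% of the stretch of the path in which the bonds change. The two gaps between the carbons that are being joined are what we look at there. 37% into the stretch of the path in which the bonds change, the electronic energy at B3LYP-D3(BJ)/def2-SVP in the gas phase stands at 4.5 kcal/mol above the complex of the two partners; C1-C7 is 2.31 Å long (bond order 0.33), C9-C4 is 2.37 Å long (0.27). In the calculation the climb comes out as a 4.5 kcal/mol barrier in electronic energy above the complex of the two partners at B3LYP-D3(BJ)/def2-SVP in the gas phase; beside it stands a 6.0 kcal/mol barrier in electronic energy above the complex of the two partners at ωB97M-V/def2-TZVP//B3LYP-D3(BJ)/def2-SVP in the gas phase. And how does that spot rate by the bonds themselves? Judged by how far the bond changes have come, the transition state is early.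

That brings us to the second question, the relation between the two new bonds. How do they move along the stretch? Along the path C1-C7 and C9-C4 change together. We can also ask where each bond stands within its own change. C1-C7 reaches half of its change at 53% of the stretch of the path in which the bonds change, and C9-C4 reaches half of its change at 55% of that stretch. The path runs in one stage.

Next we go to the closing edge of the stretch and look at the same two bonds once more, with the energy beside them. 99% into the stretch of the path in which the bonds change, the electronic energy at B3LYP-D3(BJ)/def2-SVP in the gas phase stands at 31.3 kcal/mol below the complex of the two partners; C1-C7 is 1.62 Å long (bond order 0.92), C9-C4 is 1.63 Å long (0.91). At 99% of that stretch the path is not yet at its end: the energy there lies 6.7 kcal/mol above the minimum at the product end of the path. The calculation gives a reaction energy of -38.0 kcal/mol in electronic energy between the minima at the two ends of the path at B3LYP-D3(BJ)/def2-SVP in the gas phase. For steps of this kind the more reliable ωB97M-V/def2-TZVP puts the reaction energy about 9 kcal/mol lower than B3LYP-D3(BJ)/def2-SVP does, which would make it about -47 kcal/mol for this step.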